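Notes to self on this step: `Nc1cc(c(cc1)-c1cnc(nc1)OCC([C:8]([O-:4])=O)(C)C)C.[CH3:9][Br:6]>>c1(c(cc(N)cc1)C)-c1cnc(OCC([C:8]([O:4][CH3:9])=O)(C)C)nc1.[Br-:6]`.

The forecaster thought first of the methyl carbon C9 and judged it open to attack. It reasoned that the two methyl groups next to C8 would hardly hinder O4, and that the large aminoaryl pyrimidine part would act mainly as a spectator. It judged the delocalized carboxylate a much stronger partner for a methyl group than bromide, and it concluded that the step should be clearly exothermic. The forecaster reasoned that the methyl hydrogens of the bromomethane would stabilize the localized charge on the carboxylate before any bond change. That stabilization would have to be given up on the climb, and charge delocalization at the transition state should repay only part of it. The forecaster concluded that a real barrier should remain. The forecaster argued that an exothermic step with a stabilized nucleophile should have a somewhat early transition state. It expected C9-Br6 to be stretched there and O4-C9 to stay long beside the final ester bond.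

Now the drawing itself. In the substrate O4 is a carboxylate oxygen on C8, and C8 is joined to a carbon carrying two methyl groups. The bromomethane brings C9 and Br6. O4-C9 forms and C9-Br6 breaks. In the product O4 is bonded to both C8 and C9, and Br6 stands alone as bromide.

The drawing shows an SN2 attack on an alkyl halide by a carboxylate.

Structures and energies rest on a neural network potential, OrbMol v2.

One convention for all the energies here: the scale is gas-phase electronic energy, from the partners' complex, unless said otherwise.

How high is the step? The climb comes out as a barrier of 10.3 kcal/mol. The blind guess of 14.0 kcal/mol for the barrier came out 3.7 kcal/mol too high. The path started from one starting conformer.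

What does the saddle point look like? The optimised structure shows O4-C9-Br6 at 175° in the transition structure.

Now the bonding. On the terms used here, bond orders (Wiberg) and charges stem from GFN2-xTB. The computation finds a bond order of 0.58 for C9-Br6 at the transition state, a bond order of 0.31 for O4-C9 and a bond order of 1.39 for C8-O4.

Last, the lengths, the bromine side and then the oxygen side. The bromine side has C9-Br6 at 1.97 Å at the reactant end of the path and C9-Br6 measuring 2.35 Å in the transition structure. The forecast of 2.30 Å for C9-Br6 ended up 0.05 Å too short. The oxygen side has an O4-C9 distance of 1.44 Å at the product end of the path and O4-C9 measuring 2.04 Å at the transition state. The guess of 2.03 Å for O4-C9 turned out 0.01 Å too short. The potential imitates ωB97M-V/def2-TZVPD.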